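`O=[c:4]1[o:9][c:6](-c2cccc(-c3ccccn3)c2)[n:3][s:8]1`

C6-O9 and S8-C4 are the two bonds that have to be broken, and no new connection between atoms has to be made, in `O=[c:4]1[o:9][c:6](-c2cccc(-c3ccccn3)c2)[n:3][s:8]1>>O=[C:4]=[O:9].c1ccc(-c2cccc([C:6]#[N+:3][S-:8])c2)nc1`. As drawn, from left to right, this step is a loss of carbon dioxide from a 1,3,4-oxathiazol-2-one to a nitrile sulfide. The reactant is one neutral molecule built on a five-membered ring, in which C4, O9, C6, N3 and S8 stand in that sequence and S8 closes back onto C4. C4 lies between O9 and S8 and carries the exocyclic carbonyl oxygen, an atom that bears no label. C6 lies between O9 and N3 and carries the one substituent of this ring, a benzene ring. That benzene ring has a second substituent, a pyridine ring, joined through the carbon next to the pyridine nitrogen; the two substituted benzene carbons stand one ring carbon apart. N3 and S8 are bonded to each other and carry nothing outside the ring. The pyridine nitrogen stands apart from the bonds that change, and the link from C6 to the benzene ring is drawn the same on both sides. Breaking C6-O9 and S8-C4 cuts the ring in two places and gives two fragments: one holds C4 with both its oxygens, the other holds C6, N3 and S8 as a chain on the aryl group. In the carbon dioxide, C4-O9 rises to a double bond. In the second product, a triple bond joins C6 and N3, N3 bears a formal positive charge, and S8, now terminal, bears a formal negative charge. Gas phase, electronic energies, barriers from the reactant at its lowest located minimum; the geometries come from B3LYP-D3(BJ)/def2-SVP. -0.7 kcal/mol: by so much this step's barrier moves from B3LYP-D3(BJ)/def2-SVP, 33.9 kcal/mol, to B3LYP-D3(BJ)/def2-TZVP, 33.2 kcal/mol. The 170 steps of its class computed alike show -0.6 kcal/mol in the median for that change, eight of ten between -1.0 kcal/mol and -0.3 kcal/mol: this step lies inside that span. A next step of this class computed alike: its barrier at B3LYP-D3(BJ)/def2-SVP plus the class's median, give or take 0.4 kcal/mol, is what to expect at B3LYP-D3(BJ)/def2-TZVP: it held in eight of ten or more of these steps. For this step too the sum came within the allowance: 33.3 kcal/mol, 0.1 kcal/mol from its barrier at B3LYP-D3(BJ)/def2-TZVP; without the median added the miss is 0.7 kcal/mol; this step is itself among the 170 steps counted. B3LYP-D3(BJ)/def2-TZVP puts this step's barrier too low: on the same geometries ωB97M-V/def2-TZVP gives 41.3 kcal/mol.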